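Start with the groups on the drawing: `C=CC[N+:6](=[CH2:2])[O-:5].C[C:1]#[C:7]C=O>>C=CC[N:6]1[CH2:2][C:1](C)=[C:7](C=O)[O:5]1`. The step drawn here, read from left to right, is a 1,3-dipolar cycloaddition of a nitrone to an alkyne. Two molecules stand on the left and one on the right. The nitrone `C=CC[N+:6](=[CH2:2])[O-:5]` carries an allyl group on N6, which holds a formal positive charge. O5, bonded to N6, holds the formal negative charge. C2 is a methylene end, double-bonded to N6. The alkyne `C[C:1]#[C:7]C=O` has its triple bond between C1 and C7, with a methyl group on C1 and an aldehyde group on C7, and its two ends therefore carry different groups. The product `C=CC[N:6]1[CH2:2][C:1](C)=[C:7](C=O)[O:5]1` holds a five-membered ring made of O5, N6, C2, C1 and C7. The new bond C2-C1 joins the methylene carbon to the alkyne carbon bearing the methyl group. The new bond O5-C7 joins the oxygen to the alkyne carbon bearing the aldehyde group. C2-N6 drops to a single bond. C1-C7 drops to a double bond, the one double bond inside the ring. No pair of atoms bonded on the left comes apart on the right. On the product side, N6 and O5 carry no formal charge, and the allyl group stands on a ring nitrogen. A reaction energy here is the product side's energy less the reactant side's, taken between the separate, relaxed molecules of the two sides; energies, geometries and harmonic frequencies alike come from B3LYP-D3(BJ)/def2-SVP, gas phase; in this class two molecules become one. The correction of this step is +4.0 kcal/mol: its reaction energy is -52.0 kcal/mol in electronic energy and -48.0 kcal/mol with zero-point energy. Zero-point energy is what vibrations hold even at absolute zero; where two molecules join, part of their translation and rotation turns into new vibrations, which add to the product side's zero-point energy. Taking every class together, over 22,029 computed steps in which two molecules become one, none larger than 28 non-hydrogen atoms, the corrections have their median at +4.5 kcal/mol; +3.4 kcal/mol to +5.6 kcal/mol holds four in five; a step of an unknown class can go by this: add 4.5 kcal/mol to its electronic reaction energy, give or take 1.1 kcal/mol. That count is mostly of cycloadditions, though, and a whole class of any kind can lie outside its margin. Counting this class alone, 424 steps give a median correction of +3.9 kcal/mol, four in five between +3.3 kcal/mol and +4.3 kcal/mol; this step's own correction lies inside that range. Knowing the class sharpens the estimate: add 3.9 kcal/mol to the electronic reaction energy of a further step to reach the one with zero-point energy, margin 0.6 kcal/mol (how far that range reaches from its median); a margin here is on the correction alone, not on the reaction energy's own accuracy. The coarser rule, worked on this step, gives -47.5 kcal/mol where the calculation has -48.0 kcal/mol: 0.5 kcal/mol apart, inside the coarser rule's margin of 1.1 kcal/mol. By the class's median, -52.0 kcal/mol plus 3.9 kcal/mol, the estimate for this step is -48.1 kcal/mol: a gap of 0.1 kcal/mol to the computed -48.0 kcal/mol, inside the class's margin of 0.6 kcal/mol; here the class's rule comes nearer.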